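Start with what sits at the reacting atoms, straight off the drawing: `C/[N+:7]([CH2-:1])=[CH:6]\C#N.N#C[C:2]#[C:3]C#N>>C[N:7]1[CH2:1][C:3](C#N)=[C:2](C#N)[C@@H:6]1C#N`. The step drawn here, read from left to right, is a 1,3-dipolar cycloaddition of an azomethine ylide to an alkyne.

The ylide has three arms on N7: a methyl group, the methylene end C1, and C6. C1 carries two hydrogens and the formal negative charge, with no substituent. C6 carries one hydrogen and a cyano group and is double-bonded to N7, which holds the formal positive charge. So the two ends of the ylide differ as drawn: unsubstituted at C1, cyano-bearing at C6. The alkyne has no hydrogens at all: C2 and C3 are joined by the triple bond, and each bears one cyano group. Its two ends are identical as drawn, so the labels C2 and C3 simply record which alkyne carbon meets which ylide end.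

Two bonds form, both between carbons. C6-C2 forms at the cyano-bearing end of the ylide, and C1-C3 forms at the methylene end. C2-C3 drops to a double bond. No atom leaves: the product holds every atom of both partners.

The product is neutral, with both formal charges gone, and it contains a new five-membered ring with one nitrogen in it. N7 now has three single bonds, one of them still to the methyl group. C1 is a ring methylene. C2 and C3 each bear a cyano group on the ring double bond. C6 bears its hydrogen and cyano group and is a stereocentre, drawn as one configuration.

Barriers from the complex of the two partners, in electronic energy, in the gas phase, on geometries optimised at B3LYP-D3(BJ)/def2-SVP. Counted from the separated molecules this step's barrier at M06-2X/def2-TZVP is negative, -4.5 kcal/mol: the two first bind to a complex 5.3 kcal/mol below them, and the saddle point still lies below where they started; so the barriers here count from that complex. At M06-2X/def2-TZVP this step's barrier is 0.8 kcal/mol, at ωB97M-V/def2-TZVP 0.3 kcal/mol: a move by -0.5 kcal/mol. That move has a median of -0.5 kcal/mol in its class (137 steps computed alike) and runs from -0.9 kcal/mol to -0.2 kcal/mol in eight of ten: this step lies inside that span. In eight of ten or more of these steps the class's median, added to the barrier at M06-2X/def2-TZVP, gave the barrier at ωB97M-V/def2-TZVP to within 0.4 kcal/mol: on a next step of the class computed alike allow for that much. On this step itself 0.8 kcal/mol with the median added gives 0.3 kcal/mol, 0.0 kcal/mol from the 0.3 kcal/mol at ωB97M-V/def2-TZVP: within that allowance; with nothing added the two barriers lie 0.5 kcal/mol apart; this step is one of the 137 steps counted.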